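`Cl[C:3]1=[CH:7]C[CH:5]=[CH:9]1.N#C[C:4]#[CH:8]`

Which bonds have to be made and broken, and between which atoms, C7, C4, C5 and C8 among them? Read them off the reaction as drawn: `Cl[C:3]1=[CH:7]C[CH:5]=[CH:9]1.N#C[C:4]#[CH:8]>>N#C[C:4]1=[CH:8][C@H:5]2C[C@@H:7]1[C:3](Cl)=[CH:9]2`. As drawn, from left to right, this step is a Diels-Alder reaction with an alkyne as the dienophile.

Start with the two molecules. You have a five-membered ring, `Cl[C:3]1=[CH:7]C[CH:5]=[CH:9]1`, with a methylene carbon between C7 and C5 and two ring double bonds, C3-C7 and C5-C9, joined through the C3-C9 single bond. What sits on these atoms? C3 carries the chlorine, and C5, C7 and C9 carry one hydrogen each. The partner is `N#C[C:4]#[CH:8]`, a short chain with the triple bond C4-C8. C4 carries the cyano group, and C8 carries one hydrogen.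

What has to be made? Two new carbon-carbon bonds: C7-C4 forms and C5-C8 forms. And what has to be broken? No bond breaks outright, but four bonds change order. C7-C3 drops to a single bond, C9-C5 drops to a single bond, and C3-C9 rises to a double bond. C4-C8, a triple bond in the alkyne, is a double bond in the product. At the saddle point, the reacting atoms C3, C4, C5, C7, C8 and C9 form a ring of six atoms.

What is new in the product, `N#C[C:4]1=[CH:8][C@@H:5]2[CH:9]=[C:3](Cl)[C@H:7]1C2`? It is bicyclic: C5 and C7 are bridgeheads, linked through the methylene carbon, through C3 and C9, and through C4 and C8. The chlorine stays on C3 and the cyano group on C4, each now on an alkene carbon.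

Gas phase, electronic energies, barriers from the separated molecules; the geometries come from B3LYP-D3(BJ)/def2-SVP. This step's barrier reads 16.8 kcal/mol at M06-2X/def2-TZVP and 16.8 kcal/mol at ωB97M-V/def2-TZVP, a move by 0.0 kcal/mol. The 78 steps of its class computed alike show +0.1 kcal/mol in the median for that change, eight of ten between -0.5 kcal/mol and +0.7 kcal/mol: this step lies inside that span. The class's median move, +0.1 kcal/mol, is small: what counts on a next step of this class computed alike is the allowance: the barrier at M06-2X/def2-TZVP with the median added came within 0.6 kcal/mol of the barrier at ωB97M-V/def2-TZVP in eight of ten or more of these steps. On this step itself 16.8 kcal/mol with the median added gives 16.9 kcal/mol, 0.1 kcal/mol from the 16.8 kcal/mol at ωB97M-V/def2-TZVP: within that allowance; with nothing added the two barriers lie 0.0 kcal/mol apart; this step is one of the 78 steps counted.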